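The forecaster looked at `O[CH2:4][CH2:1][NH:6][CH:3]=[CH2:7]>>O[CH2:4][CH2:7]/[CH:3]=[NH+:6]\[CH2-:1]`, and it thought of one carbon migrating in a single move. Reading the drawing plainly, C4 carries the hydroxyl group and is bonded to C1 in the reactant. C1 is bonded to N6, N6 is bonded to C3, and C3 carries the double bond to C7, the terminal carbon. In the product C4 is bonded to C7, C3 is doubly bonded to a positive N6, and C1 carries the negative charge. C4-C7 forms, C4-C1 breaks and C3-C7 drops to a single bond.

The forecaster reasoned that the nitrogen would push electron density toward C7 and make it the site to receive the migrating carbon. It thought the leaving end was an ordinary saturated carbon-carbon bond with nothing to help it, and it judged the cleavage to be the expensive part. The forecaster argued that such a separation of charge would be very costly and that only the neighbouring positive nitrogen would help the carbanion on C1. It concluded that the product should lie high above the reactant. It expected a barrier of the order of a full carbon-carbon bond strength, somewhat reduced by the partial new bond. The forecaster inferred that the transition state should look like this costly product, with the old bond already well stretched. It pictured a late transition state with both partial bonds long, and it expected C4-C1 to be the longer of the two.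

Now to the calculation. It locates a saddle point with a single imaginary frequency of 561i cm-1, and along the path the bonds change in one stage.

How high is the climb? Unless something else is named, an energy here is an electronic energy at ωB97M-V/def2-TZVP on geometries from B3LYP-D3(BJ)/def2-SVP in the gas phase, and a barrier is counted from the minimum at the reactant end of the path. For the product, the computed path has a reaction energy of 33.6 kcal/mol in electronic energy between the minima at the two ends of the path at ωB97M-V/def2-TZVP//B3LYP-D3(BJ)/def2-SVP in the gas phase. The saddle point stands at a barrier in electronic energy above the minimum at the reactant end of the path at ωB97M-V/def2-TZVP//B3LYP-D3(BJ)/def2-SVP in the gas phase that comes to 81.4 kcal/mol. The blind forecast of 74.0 kcal/mol for the barrier in electronic energy above the minimum at the reactant end of the path at ωB97M-V/def2-TZVP//B3LYP-D3(BJ)/def2-SVP in the gas phase was 7.4 kcal/mol too low.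

Next come the two partial bonds. The old bond starts with C4-C1 measuring 1.53 Å at the reactant end of the path, and the optimised saddle point has C4-C1 measuring 2.51 Å at the transition state. The forecast of 2.28 Å for C4-C1 was 0.23 Å too short. The other bond comes out with C4-C7 measuring 1.54 Å at the product end of the path and C4-C7 measuring 2.27 Å at the transition state. The forecast of 2.12 Å for C4-C7 was 0.15 Å too short, which counts as a hit.

Lengths are one way to read the saddle point, and the electrons are another. Here by bond order is meant the Wiberg bond order in the IAO basis, by charge the IAO charge, at B3LYP-D3(BJ)/def2-SVP. The two bonds that carry the migration show a bond order of 0.44 for C4-C7 at the transition state and a bond order of 0.38 for C4-C1. Beside them stand a bond order of 1.31 for C1-N6 and a bond order of 1.45 for C3-C7. C4-C7 has covered 44% of the way to its product bond order, and C4-C1 has covered 63% of the way to its product bond order. On average the two forming and breaking bonds stand at 54% of their change in bond order, with a synchronicity of 0.83 at the transition state. The blind forecast that the transition state would be late does not hold: the transition state is central.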